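Look at what sits on the reacting atoms in `C=C[N:2]=[N+:5]=[N-:9].COCC[C:3]#[CH:6]>>C=C[n:2]1[n:5][n:9][cH:6][c:3]1CCOC`. N2 carries the vinyl group, and N9 is the bare end of the azide. On the alkyne, C3 carries the methoxyethyl chain and C6 carries a hydrogen. Two new bonds form, N2-C3 and N9-C6. The product is a ring of five atoms, with the vinyl group on N2 and the chain on the neighbouring C3.

The step drawn here, read from left to right, is a 1,3-dipolar cycloaddition of an azide to an alkyne.

How high should the barrier be? The forecaster reasoned that the cost would come mainly from losing pi bonding in the alkyne and bending the azide unit. It expected only slight frontier-orbital help. The vinyl group was thought to flatten the dipole slightly. The forecaster assumed that the chain would have no strong effect on the barrier.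

And where should the reaction energy land? The forecaster reasoned that two pi bonds would give way to two sigma bonds, and it expected the product ring to add further stabilisation.

Now for the numbers, and first the convention: what follows is electronic energy at ωB97M-V/def2-TZVP on geometries from B3LYP-D3(BJ)/def2-SVP in the gas phase, with each barrier counted from the separated molecules, wherever nothing else is named. The calculation places the saddle point at a barrier of 22.5 kcal/mol in electronic energy above the separated molecules at ωB97M-V/def2-TZVP//B3LYP-D3(BJ)/def2-SVP in the gas phase. The blind forecast of 25.0 kcal/mol for the barrier in electronic energy above the separated molecules at ωB97M-V/def2-TZVP//B3LYP-D3(BJ)/def2-SVP in the gas phase proved 2.5 kcal/mol too high.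

Which energy do you mean, though? Zero-point energy is the vibrational energy that a molecule keeps even at absolute zero. With that term included, you reach a barrier of 23.1 kcal/mol in electronic energy with zero-point energy above the separated molecules at ωB97M-V/def2-TZVP//B3LYP-D3(BJ)/def2-SVP in the gas phase. Enthalpy comes next, with a barrier of 22.8 kcal/mol in enthalpy above the separated molecules at ωB97M-V/def2-TZVP//B3LYP-D3(BJ)/def2-SVP in the gas phase. Free energy then gives a barrier of 34.1 kcal/mol in free energy (harmonic, 1 atm) above the separated molecules at ωB97M-V/def2-TZVP//B3LYP-D3(BJ)/def2-SVP in the gas phase. Change the standard state and you read a barrier of 32.2 kcal/mol in free energy (harmonic, 1 M) above the separated molecules at ωB97M-V/def2-TZVP//B3LYP-D3(BJ)/def2-SVP in the gas phase. Switch the treatment of the low modes and you get a barrier of 35.6 kcal/mol in free energy (low modes after Grimme, 1 atm) above the separated molecules at ωB97M-V/def2-TZVP//B3LYP-D3(BJ)/def2-SVP in the gas phase. Keep that treatment, change the standard state again, and you have a barrier of 33.7 kcal/mol in free energy (low modes after Grimme, 1 M) above the separated molecules at ωB97M-V/def2-TZVP//B3LYP-D3(BJ)/def2-SVP in the gas phase.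

What about the method? Keep the geometries and vary the level. On the geometries optimised at B3LYP-D3(BJ)/def2-SVP, the saddle point's and those of the minima on both sides, the barrier in electronic energy above the separated molecules in the gas phase comes to 15.5 kcal/mol at B3LYP-D3(BJ)/def2-SVP, 19.5 kcal/mol at B3LYP-D3(BJ)/def2-TZVP, 18.9 kcal/mol at PBE0-D3(BJ)/def2-TZVP, 23.8 kcal/mol at ωB97X-D/def2-TZVP and 22.5 kcal/mol at ωB97M-V/def2-TZVP. Take the shifts in turn. From B3LYP-D3(BJ)/def2-SVP to B3LYP-D3(BJ)/def2-TZVP//B3LYP-D3(BJ)/def2-SVP the barrier, counted from the separated molecules, rises by 4.0 kcal/mol; both barriers are in electronic energy in the gas phase. Next, from B3LYP-D3(BJ)/def2-SVP to PBE0-D3(BJ)/def2-TZVP//B3LYP-D3(BJ)/def2-SVP the barrier, counted from the separated molecules, rises by 3.4 kcal/mol; both barriers are in electronic energy in the gas phase. Then, from B3LYP-D3(BJ)/def2-SVP to ωB97X-D/def2-TZVP//B3LYP-D3(BJ)/def2-SVP the barrier, counted from the separated molecules, rises by 8.3 kcal/mol; both barriers are in electronic energy in the gas phase.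

And a surrounding solvent? Two media, each under two models, close this part. The barrier, counted from the separated molecules, rises by 1.3 kcal/mol on the way from the gas phase into a conductor-like polarizable continuum model of acetonitrile, at B3LYP-D3(BJ)/def2-SVP, in electronic energy. With the second model, the barrier, counted from the separated molecules, moves by 0.1 kcal/mol on the way from the gas phase into the SMD (solvation model based on density) continuum model of acetonitrile, at B3LYP-D3(BJ)/def2-SVP, in electronic energy: the two values count as about the same. Turning to the other solvent, the barrier, counted from the separated molecules, moves by 0.8 kcal/mol on the way from the gas phase into a conductor-like polarizable continuum model of toluene, at B3LYP-D3(BJ)/def2-SVP, in electronic energy: the two values count as about the same. Its second model completes the set: the barrier, counted from the separated molecules, moves by 0.3 kcal/mol on the way from the gas phase into the SMD (solvation model based on density) continuum model of toluene, at B3LYP-D3(BJ)/def2-SVP, in electronic energy: the two values count as about the same.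

Where does the step lead? The path ends with a reaction energy that comes to -68.6 kcal/mol in electronic energy between the minima at the two ends of the path at ωB97M-V/def2-TZVP//B3LYP-D3(BJ)/def2-SVP in the gas phase. The geometry's own level gives a reaction energy that comes to -66.9 kcal/mol in electronic energy between the minima at the two ends of the path at B3LYP-D3(BJ)/def2-SVP in the gas phase. The two sides also show a reaction energy that comes to -72.5 kcal/mol in electronic energy between the separate, relaxed molecules of the two sides at ωB97M-V/def2-TZVP//B3LYP-D3(BJ)/def2-SVP in the gas phase. The blind forecast of -62.0 kcal/mol for the reaction energy in electronic energy between the separate, relaxed molecules of the two sides at ωB97M-V/def2-TZVP//B3LYP-D3(BJ)/def2-SVP in the gas phase proved 10.5 kcal/mol too high.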